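`CC(=O)[C:4]#[N+:2][O-:8].CC[C:7](C(F)F)=[O:6]`

C4-O6 and O8-C7 have to be made: `CC(=O)[C:4]#[N+:2][O-:8].CC[C:7](C(F)F)=[O:6]>>CC[C@@:7]1(C(F)F)[O:8][N:2]=[C:4](C(C)=O)[O:6]1`. The step drawn here, read from left to right, is a 1,3-dipolar cycloaddition of a nitrile oxide to a carbonyl group.

What does the nitrile oxide `CC(=O)[C:4]#[N+:2][O-:8]` bring? Its chain runs C4, N2, O8: C4 is triple-bonded to N2, N2 carries the positive formal charge, and O8 carries the negative one. An acetyl group stands on C4.

What does the ketone `CC[C:7](=[O:6])C(F)F` bring? Its carbonyl group is O6 double-bonded to C7, and C7 bears an ethyl group and a difluoromethyl group.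

Which end meets which? The carbon end of the chain, C4, takes the carbonyl oxygen O6, and the oxygen end, O8, takes the carbonyl carbon C7.

What stands at the end? The product `CC[C@@:7]1(C(F)F)[O:8][N:2]=[C:4](C(C)=O)[O:6]1` is a five-membered ring that runs C7, O8, N2, C4, O6 and back to C7, with no formal charges left. O6-C7 drops to a single bond. C4 and N2 are double-bonded in it, and C7 carries two ring oxygens beside its ethyl and difluoromethyl groups, with its configuration drawn as one stereocentre.

Every barrier is taken from the separated molecules; every barrier here is an electronic energy at B3LYP-D3(BJ)/def2-SVP; no structure was relaxed in a solvent model: each such model acts on the gas-phase geometries as they are. In the gas phase this step's barrier is 7.1 kcal/mol; in a conductor-like polarizable continuum model of toluene it is 8.6 kcal/mol, and the shift is +1.5 kcal/mol. With 72 steps of this class counted, the median of the shifts is +1.5 kcal/mol, and +1.2 kcal/mol to +1.9 kcal/mol is the span of eight in ten; this step is one of the counted; it lies within that span. For a further step that belongs to this class, the class's rule gives that step's barrier in the conductor-like model of toluene as the one in the gas phase plus 1.5 kcal/mol, in most cases within 0.4 kcal/mol (so far does the span reach from its median); that margin is on the change of medium alone. For the step at hand, 7.1 kcal/mol plus 1.5 kcal/mol gives 8.6 kcal/mol, the very value computed in the conductor-like model of toluene, to the tenth; without the 1.5 kcal/mol of the rule the gap is 1.5 kcal/mol.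

How often such an estimate holds was counted on some computed cases of the class; for further cases it may hold less often.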